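In the reaction `[CH3:4][OH:7].COC(=O)C[N:5]=[C:1](C)C>>[CH2:4]=[O:7].COC(=O)C[NH:5][CH:1](C)C`, which bonds change, and between which named atoms?

As drawn, from left to right, this step is an uncatalysed transfer of two hydrogens from an alcohol to an imine.

The alcohol is methanol, `[CH3:4][OH:7]`. Its carbon C4 bears three hydrogens, one of them named H4, and its oxygen O7 bears H7. The imine is `COC(=O)C[N:5]=[C:1](C)C`. At one end of its double bond, C1 carries two methyl groups and no hydrogen. At the other end, N5 also carries no hydrogen, and its one further substituent is a methylene group. That methylene is joined to the carbonyl carbon of a methyl ester, so the ester group lies on the nitrogen side of the double bond, while the carbon side bears methyl groups alone.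

The two hydrogens that are transferred are H7 and H4, and they leave neighbouring atoms of methanol. H4 passes from carbon to carbon: H4-C4 breaks and H4-C1 forms. H7 passes from oxygen to nitrogen: O7-H7 breaks and H7-N5 forms. Two bonds to hydrogen break and two form, and each of the four involves one of these two hydrogens. The atoms that give up hydrogen are bonded to each other, and so are the atoms that take it up. Between the first pair, C4-O7 rises to a double bond. Between the second pair, C1-N5 drops to a single bond. The two methyl groups on C1, the methylene group on N5 and the ester group take part in none of these changes.

The products are formaldehyde, `[CH2:4]=[O:7]`, and the secondary amine `COC(=O)C[NH:5][CH:1](C)C`, in which N5 now bears the former H7 and C1 now bears the former H4.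

B3LYP-D3(BJ)/def2-SVP for energies, geometries and harmonic frequencies alike, ideal gases at 298.15 K and 1 atm each; in this class two molecules meet at the saddle point, and barriers count from the separated molecules. Added here are the changes in zero-point energy and thermal enthalpy and the entropy term, which is minus the temperature times the change in entropy. In electronic energy 16.3 kcal/mol, in free energy 29.6 kcal/mol: this reaction's correction comes to +13.3 kcal/mol. By itself the entropy term is +14.9 kcal/mol: two molecules that moved freely are one unit at the saddle point, and that motion is now vibration. In the 76 reactions counted for this class the median correction is +10.6 kcal/mol, four in five from +10.0 kcal/mol to +12.3 kcal/mol; here it lies over that range. Adding 10.6 kcal/mol to the electronic barrier of each of these reactions gave the one in free energy to within 1.7 kcal/mol in at least four cases in five: the margin to keep. This reaction's own sum, 26.9 kcal/mol, misses the computed 29.6 kcal/mol by 2.7 kcal/mol: outside the margin. On the same geometries the more reliable ωB97M-V/def2-TZVP gives this step an electronic barrier of 28.8 kcal/mol.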